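Take the drawing and read off what sits on and next to the reacting atoms: `O=[c:8]1[o:9][n:2][c:3](-[c:6]2ccoc2)[o:1]1>>O=[C:8]=[O:9].c1c[c:6]([N:2]=[C:3]=[O:1])co1`. The step drawn here, read from left to right, is a loss of carbon dioxide from a dioxazolone to an isocyanate (the Lossen type). What do you see on C3 in `O=[c:8]1[o:9][n:2][c:3](-[c:6]2ccoc2)[o:1]1`? You see a furan ring, bonded through its carbon C6. That furan ring has five members, four carbons and one oxygen, it carries no further group, and C6 is no neighbour of its oxygen. Now look at the other ring. It also has five members: C8, O9, N2, C3 and O1, in that order around it. C3 bears the furan ring and is joined to N2 and O1. What does N2 carry? Only its two ring neighbours, C3 and O9. And C8? It is a carbonyl carbon, with one oxygen outside the ring, and it is flanked by the ring oxygens O9 and O1. Which bonds must change between the left side and the right side? You can count them from the drawing. N2-O9 breaks, C8-O1 breaks and C6-C3 breaks. One new bond forms, C6-N2. Two molecules stand on the right. C8 ends up in `O=[C:8]=[O:9]`, with its outside oxygen and O9, and there O9-C8 rises to a double bond. In `[O:1]=[C:3]=[N:2][c:6]1ccoc1` the furan ring is bonded to N2 through C6, C3-O1 rises to a double bond, and C3 stands between N2 and O1 with a double bond to each. Barriers from the reactant at its lowest located minimum, in electronic energy, in the gas phase, on geometries optimised at B3LYP-D3(BJ)/def2-SVP. 41.7 kcal/mol at B3LYP/def2-SVP, 41.4 kcal/mol at B3LYP-D3(BJ)/def2-SVP: this step's barrier moves by -0.3 kcal/mol between the two. The 132 steps of its class computed alike show -0.3 kcal/mol in the median for that change, eight of ten between -0.5 kcal/mol and -0.1 kcal/mol: this step lies inside that span. The barrier at B3LYP/def2-SVP with the class's median added came within 0.2 kcal/mol of the barrier at B3LYP-D3(BJ)/def2-SVP in eight of ten or more of these steps: allow for as much on a next step of the class. For this step the sum is 41.4 kcal/mol and the barrier at B3LYP-D3(BJ)/def2-SVP 41.4 kcal/mol: 0.0 kcal/mol apart, within the allowance.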